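`[Pd+:1](<-[P:6](C(C)C)(C(C)C)C(C)C)(<-[OH:2][B-:3](O)(O)[c:5]1cccs1)[c:4]1ccc(Nc2nc3c([nH]2)cc(N2CCN(C)CC2)nc3)nc1C`

The groups next to Pd1 in this coupling step are a phosphine on P6, a pyridine ring held through its carbon C4, and a boronate held through its oxygen O2. Here is the step: `[Pd+:1](<-[P:6](C(C)C)(C(C)C)C(C)C)(<-[OH:2][B-:3](O)(O)[c:5]1cccs1)[c:4]1ccc(Nc2nc3c([nH]2)cc(N2CCN(C)CC2)nc3)nc1C>>[Pd:1]([c:5]1sccc1)([c:4]1ccc(nc1C)Nc1nc2cnc(cc2[nH]1)N1CCN(CC1)C)(<-[OH:2][B:3](O)O)<-[P:6](C(C)C)(C(C)C)C(C)C`

The neural network potential OrbMol v2 gave coordinates and energies. The phosphine is triisopropylphosphine, bound through P6. The pyridine ring carries a methyl group on the carbon beside C4, and further round an amino bridge leads to an imidazole fused to a second pyridine, which in turn carries a methylpiperazine ring. This whole arm stays on Pd1 from start to end. The drawing puts a positive charge on the metal and a negative charge on B3. Around B3 sit O2, a pair of hydroxyl groups and a thiophene ring attached through C5. That thiophene ring is the group on the move.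

What happens here is an aryl transfer from boron to palladium (a transmetalation). Pd1-C5 forms and C5-B3 breaks. At the end of the drawing, O2 still links the metal to B3, which now holds its three oxygens and carries no charge.

The drawing leaves several things open. Does the thiophene ring already lean on the metal at the start? How far has C5 travelled from B3 towards Pd1 in the transition state? Does O2 let go of the metal during the transfer? Does the pyridine carbon C4 take any part? Which atom stands across from which around Pd1? And what does the step cost?

The three points answer these in turn. C5 already touches Pd1 at the start, though the drawing shows no bond between the two. Pd1-C5 goes from 2.35 Å in the first minimum to 2.14 Å in the transition state and to 2.03 Å in the second minimum. C5-B3 is 1.65 Å in the first minimum and 2.01 Å in the transition state. In the first minimum B3-O2 is 1.54 Å, at the transition state 1.46 Å, in the second minimum 1.40 Å. Pd1-O2 is 2.15 Å in the first minimum and 2.19 Å at the transition state. Pd1-C4 reads 1.98 Å at the saddle point, against 1.97 Å in the first minimum and 1.97 Å in the second minimum.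

The potential approximates ωB97M-V with def2-TZVPD.

In the first minimum the angle C4-Pd1-O2 is 169°, at the saddle point 168°, in the second minimum 168°. Around Pd1, C5 faces P6 and O2 faces C4 at the saddle.

The zero is the starting minimum, in gas-phase electronic energy.

The transfer costs a barrier of 11.4 kcal/mol.

The path started from a single starting conformer.

The end lies at -0.4 kcal/mol against the start, which counts as level.

No further arrangement of the groups round palladium was computed.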